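`C[C:10]([CH3:5])=[CH:1][N-:9][N+:2]#[C:8]c1cccc([N+](=O)[O-])c1`

A: The bonds at stake are H5-C5, which breaks, and H5-C8, which forms, in `C[C:10]([CH3:5])=[CH:1][N-:9][N+:2]#[C:8]c1cccc([N+](=O)[O-])c1>>C[C:10](=[CH2:5])/[CH:1]=[N:9]\[N:2]=[CH:8]\c1cccc([N+](=O)[O-])c1`.

B: Where do those atoms sit in the reactant?

A: C5 is a methyl carbon on C10, and C10 carries a second methyl group that stays as it is. C10 is double-bonded to C1, C1 is joined to N9, N9 to N2, and N2 is triple-bonded to C8, the carbon that bears the nitro-substituted benzene ring. N9 has the formal minus charge and N2 the formal plus. The ring and its nitro group stay untouched as drawn.

B: What else has to change for H5 to move from C5 to C8?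

A: In the drawn product, C5-C10 rises to a double bond, C10-C1 drops to a single bond, and C1-N9 rises to a double bond. N2-C8 is drawn double there, and the formal charges on N9 and N2 are gone.

B: Give the step its name.

A: As drawn, from left to right, this step is a [1,6] shift of hydrogen from a methyl group, cis to the dipole on the far carbon of the vinyl group, to the nitrile carbon of an N-vinyl nitrile imine, giving an azine. This shift is one of two rival steps of this nitrile imine, and this calculation does not show it to beat the other, ring closure to a 4H-pyrazole.

B: Then take this shift alone. How high is its saddle point, and from where does the count start?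

A: Energies are given in electronic energy at ωB97M-V/def2-TZVP//B3LYP-D3(BJ)/def2-SVP in the gas phase and a barrier is counted from the reactant at its lowest located minimum, unless something else is named. For this shift the calculation finds a 24.9 kcal/mol barrier above the reactant at its lowest located minimum, in electronic energy at ωB97M-V/def2-TZVP//B3LYP-D3(BJ)/def2-SVP in the gas phase.

B: The path has its own end on the reactant side. What does the same saddle point give from there?

A: That count brings a 21.8 kcal/mol barrier above the minimum at the reactant end of the path, in electronic energy at ωB97M-V/def2-TZVP//B3LYP-D3(BJ)/def2-SVP in the gas phase.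

B: Now keep the structures and change the level. What comes out?

A: One set of structures, the saddle point and the minima on both sides as optimised at B3LYP-D3(BJ)/def2-SVP, gives a barrier in electronic energy above the reactant at its lowest located minimum in the gas phase of 24.9 kcal/mol at B3LYP-D3(BJ)/def2-SVP, 28.7 kcal/mol at M06-2X/def2-TZVP, 24.4 kcal/mol at PBE0-D3(BJ)/def2-SVP, 24.6 kcal/mol at ωB97X-D/def2-SVP and 24.9 kcal/mol at ωB97M-V/def2-TZVP.

B: And set against the level that produced the geometries?

A: In electronic energy in the gas phase, the change from B3LYP-D3(BJ)/def2-SVP to M06-2X/def2-TZVP//B3LYP-D3(BJ)/def2-SVP raises the barrier, counted from the reactant at its lowest located minimum, by 3.8 kcal/mol.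

B: The other two?

A: In electronic energy in the gas phase, the change from B3LYP-D3(BJ)/def2-SVP to PBE0-D3(BJ)/def2-SVP//B3LYP-D3(BJ)/def2-SVP moves the barrier, counted from the reactant at its lowest located minimum, by 0.5 kcal/mol: the two values count as about the same. In electronic energy in the gas phase, the change from B3LYP-D3(BJ)/def2-SVP to ωB97X-D/def2-SVP//B3LYP-D3(BJ)/def2-SVP moves the barrier, counted from the reactant at its lowest located minimum, by 0.3 kcal/mol: the two values count as about the same.

B: The medium is left. What does a continuum solvent do to the count?

A: At B3LYP-D3(BJ)/def2-SVP, in electronic energy, a conductor-like polarizable continuum model of acetonitrile in place of the gas phase moves the barrier, counted from the reactant at its lowest located minimum, by 0.7 kcal/mol: the two values count as about the same. At B3LYP-D3(BJ)/def2-SVP, in electronic energy, the SMD (solvation model based on density) continuum model of acetonitrile in place of the gas phase moves the barrier, counted from the reactant at its lowest located minimum, by 0.3 kcal/mol: the two values count as about the same.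

B: And the second solvent?

A: At B3LYP-D3(BJ)/def2-SVP, in electronic energy, a conductor-like polarizable continuum model of toluene in place of the gas phase moves the barrier, counted from the reactant at its lowest located minimum, by 0.4 kcal/mol: the two values count as about the same. At B3LYP-D3(BJ)/def2-SVP, in electronic energy, the SMD (solvation model based on density) continuum model of toluene in place of the gas phase moves the barrier, counted from the reactant at its lowest located minimum, by 0.3 kcal/mol: the two values count as about the same.

B: Where does the step lead?

A: The step has a -24.4 kcal/mol reaction energy between the minima at the two ends of the path, in electronic energy at B3LYP-D3(BJ)/def2-SVP in the gas phase. The step shows a -31.1 kcal/mol reaction energy between the minima at the two ends of the path, in electronic energy at ωB97M-V/def2-TZVP//B3LYP-D3(BJ)/def2-SVP in the gas phase.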